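How high is the barrier here, you ask? Before any energy, look at the drawing with me: `C1c2o[c:1]([C@H:8]3[CH2:3][CH2:4][CH2:7][CH2:5][NH:2]3)nc2CCN1c1cc(C#N)ccc1`. No bond forms or breaks: this is a piperidine ring passing out of its chair. Its atoms, taken around the ring, are C8-C3-C4-C7-C5-N2, and N2 is bonded back to C8. OrbMol v2 (a neural network potential) gave both energies and geometries. Now read what sits on that ring. C3, C4, C7 and C5 each carry hydrogens alone. N2 carries H2, and C8 carries C1 together with a hydrogen of its own. C1 is a carbon of an oxazole ring, lying between that ring's nitrogen and oxygen. The oxazole is fused to a further ring that holds a nitrogen, and that nitrogen carries a benzene ring with a cyano group. The drawing leaves several things open. Which chair does the ring start in, with C1 and H2 placed how? What shape does it reach? How far does the ring pucker on the way, and what happens around N2? What does the whole trip cost? The chair is the one in which C1 on C8 is equatorial and H2 on N2 is axial. The two minima are a chair and a twist-boat. The total pucker of the ring moves from 0.54 Å through 0.59 Å at the transition state to 0.79 Å. The total of the bond angles around N2 goes from about 335° in the chair to 344° in the transition state and to about 330° in the twist-boat. The potential stands in for ωB97M-V/def2-TZVPD. Now we can turn to your question. The zero is the starting form, with gas-phase electronic energy. The path from the chair passes through a saddle point 9.5 kcal/mol above the start. The path started from a single starting conformer. The second minimum sits 4.0 kcal/mol above the first. The twist-boat then faces a barrier of 5.5 kcal/mol for the way back. The step stops short of the other chair, which was left out.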